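`N[C:8](O)=[CH2:3].O=[CH:5]O`

Notes to self on the four-membered ring. The atoms in which the bonds change are C8, C3, C5 and H5, and at the transition state they close a ring of four atoms. The whole reaction is `N[C:8](O)=[CH2:3].O=[CH:5]O>>N[CH:8](O)[CH2:3][C:5](=O)O`.

The partners are `N[C:8](O)=[CH2:3]` and `O=[CH:5]O`. In the alkene partner, C8 carries an amino group and a hydroxyl group and is double-bonded to the methylene carbon C3. In the acid partner, C5 is the carbonyl carbon, and it holds H5 next to its hydroxyl group. The product is `N[CH:8](O)[CH2:3][C:5](=O)O`. Reading the drawings against each other gives the bookkeeping. C3-C5 forms, which links the methylene carbon to the acid carbon. C5-H5 breaks. C8-H5 forms, so the hydrogen ends up on the carbon that bears nitrogen and oxygen. C8-C3 drops to a single bond. Net result: the formyl hydrogen and the carboxyl group add across the double bond, one to each carbon.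

Questions to carry along the path. Do the carbon-carbon bond and the hydrogen transfer go as one event, or one after the other? Where on the path does the transition state lie? How high is the barrier?

Two conventions have to be fixed for everything below. On the energies, what follows is electronic energy at B3LYP-D3(BJ)/def2-SVP in the gas phase wherever nothing else is named, with each barrier counted from the complex of the two partners. On the bonds, the bond orders are of Wiberg's kind, in the IAO basis.

Now walk from the reactant end. The thing to look at in the molecule at this stop is the distance between the methylene carbon and the acid carbon, and whether H5 still belongs to its original carbon: at 24% of the stretch of the path in which the bonds change the electronic energy at B3LYP-D3(BJ)/def2-SVP in the gas phase is 23.8 kcal/mol above the complex of the two partners, with C8-H5 at 2.47 Å (bond order 0.00), C3-C5 at 2.00 Å (0.37), C5-H5 at 1.12 Å (0.89).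

That raises the sequence question directly. The calculation gives a clear call for the new carbon-carbon bond against the breaking bond to hydrogen: along the path C3-C5 changes before C5-H5. The same question for the new bond to hydrogen gets its own answer, namely that along the path C3-C5 changes before C8-H5. As for the overall shape, the path runs in two stages through a single transition state, with no minimum between them.

Where is the top of the path? According to the calculation, the transition state lies at 76% of the stretch of the path in which the bonds change. The climb to it comes out as a 46.5 kcal/mol barrier in electronic energy above the complex of the two partners at B3LYP-D3(BJ)/def2-SVP in the gas phase. A single-point check on the same geometry gives a 48.8 kcal/mol barrier in electronic energy above the complex of the two partners at ωB97M-V/def2-TZVP//B3LYP-D3(BJ)/def2-SVP in the gas phase.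

What remains is the product end. Here the thing to check is where H5 now stands between its two carbons, and what the carbon-carbon link looks like: at 98% of the stretch of the path in which the bonds change the electronic energy at B3LYP-D3(BJ)/def2-SVP in the gas phase is 15.8 kcal/mol above the complex of the two partners, with C8-H5 at 1.23 Å (bond order 0.81), C3-C5 at 1.52 Å (0.95), C5-H5 at 1.88 Å (0.06).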